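`FC(F)(F)Oc1c[cH:11][cH:4][cH:9][c:7]1[O:10][CH2:1][CH:5]=[CH2:3]`

A: Both ethers carry an allyl chain on O10, and O10 sits on the ring carbon C7. In the rearrangement O10-C1 breaks and C9-C3 forms, with C9 the ring carbon on one side of C7.

B: And the other side of C7?

A: There stands the one change: a ring carbon without a label, carrying the trifluoromethoxy group in `[CH2:3]=[CH:5][CH2:1][O:10][c:7]1[cH:9][cH:4][cH:11]cc1OC(F)(F)F` and the methoxymethyl group in `C=CCOc1ccccc1COC`.

B: Then the group sits next to a reacting atom?

A: Yes, next to C7, where C7-O10 rises to a double bond and C9-C7 drops to a single bond, while in the allyl chain C1-C5 rises to a double bond and C5-C3 drops to a single bond. The transition state is a boat, with six of the labelled atoms in its ring.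

B: What should such a group do to the barrier?

A: The forecaster reasoned that the group would act only indirectly, through the ring and the carbonyl taking shape at C7. The forecaster argued that donors should ease this step and that strong withdrawers should make the ring reluctant to take it. It judged the methoxymethyl group to be weakly donating and expected a barrier close to that of the unsubstituted parent. The forecaster thought the trifluoromethoxy group a strong inductive withdrawer, and it reasoned that this group should raise the barrier. The forecaster expected the methoxymethyl member to have the lower barrier, and it guessed a size for the gap. The level is ωB97M-V/def2-TZVP//B3LYP-D3(BJ)/def2-SVP in the gas phase and the energies are given in electronic energy, unless something else is named; a barrier is counted from the reactant at its lowest located minimum. The blind forecast that the methoxymethyl member would have the lower barrier holds: the barrier in electronic energy above the reactant at its lowest located minimum at ωB97M-V/def2-TZVP//B3LYP-D3(BJ)/def2-SVP in the gas phase for the methoxymethyl member, 44.1 kcal/mol, is lower than that for the trifluoromethoxy member, 45.3 kcal/mol. Concerning the gap, the blind forecast of 1.5 kcal/mol for the gap by which the methoxymethyl member would lie below the other, both barriers taken in electronic energy above the reactant at its lowest located minimum at ωB97M-V/def2-TZVP//B3LYP-D3(BJ)/def2-SVP in the gas phase, came out 0.3 kcal/mol too large, which counts as a hit.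

B: Put as one step from member to member?

A: The barrier in electronic energy above the reactant at its lowest located minimum at ωB97M-V/def2-TZVP//B3LYP-D3(BJ)/def2-SVP in the gas phase of the trifluoromethoxy member lies 1.2 kcal/mol above that of the methoxymethyl member.

B: O10 stands on C7, next to the group's carbon. What of O10-C1 and C9-C3 in each transition state?

A: By bond order is meant the Wiberg bond order in the IAO basis, by charge the IAO charge, at B3LYP-D3(BJ)/def2-SVP. At the transition state of the trifluoromethoxy member, O10-C1 is further along than C9-C3, and at the transition state of the methoxymethyl member, O10-C1 is further along than C9-C3.

B: And set member beside member, at the bonds and the charges?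

A: The two members are about the same in the share of its change in bond order that C9-C3 has made, the share of its change in bond order that O10-C1 has made, the charge on C9, the charge on O10, the charge on C1 and the charge on C3, all at the transition state.

B: Where on the path do the saddle points stand?

A: The transition state is central in both members.

B: Where does the step end?

A: Both products carry a carbonyl at C7 and the allyl chain on C9, as drawn in `C=CC[C@@H]1C=CC=C(OC(F)(F)F)C1=O` and `C=CC[C@H]1C=CC=C(COC)C1=O`. The reaction energy in electronic energy between the separate, relaxed molecules of the two sides at ωB97M-V/def2-TZVP//B3LYP-D3(BJ)/def2-SVP in the gas phase for the trifluoromethoxy member, 11.4 kcal/mol, is higher than that for the methoxymethyl member, 7.7 kcal/mol.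

B: And at the level of the geometries themselves?

A: The barrier in electronic energy above the reactant at its lowest located minimum at B3LYP-D3(BJ)/def2-SVP in the gas phase for the trifluoromethoxy member, 37.6 kcal/mol, is higher than that for the methoxymethyl member, 36.4 kcal/mol.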